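The forecaster reasoned from the ends of the two molecules on seeing `COC/[CH:6]=[CH:5]/[CH:9]=[CH2:4].O=C[C:7](Cl)=[CH2:3]>>COC[C@H:6]1[CH:5]=[CH:9][CH2:4][CH2:3][C@@:7]1(Cl)C=O`. The step drawn here, read from left to right, is a Diels-Alder reaction. Partner A is `[CH2:4]=[CH:9]/[CH:5]=[CH:6]/COC`, which bears C4, C5, C6 and C9, and partner B is `[CH2:3]=[C:7](Cl)C=O`, which bears C3 and C7.

Start with what the drawing tells anyone at the bench. In partner A, C6 carries a methoxymethyl group and C4 is a bare methylene end. In partner B, C3 is a bare methylene end and C7 carries a chlorine and a formyl group. Two bonds form, C4-C3 and C6-C7. They close a six-membered ring. C9-C5 rises to a double bond. C4-C9 drops to a single bond, C5-C6 drops to a single bond and C3-C7 drops to a single bond. In the product, C7 carries C6, C3, the chlorine and the formyl group, and the methoxymethyl group stands on the neighbouring ring carbon C6. The arrangement examined here is the endo one.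

To the forecaster, the two ends of the new ring looked unlike. The forecaster reasoned that the two unsubstituted carbons should meet most readily. It expected C4-C3 to be short at the transition state. The forecaster expected C6-C7 to stay much longer. It reasoned that this bond would join the two substituted carbons. The forecaster argued that the methoxymethyl group would press against the chlorine and the formyl group at that end.

Then came the cost. The forecaster reasoned that the barrier would come from lost conjugation and from bending the four carbons that take up the new bonds. It judged partner B quite reactive on account of its formyl group and chlorine. It expected a barrier below that of an unactivated pair. The forecaster also expected an early transition state. Both forming bonds should still be long next to the final single bonds, and partner A should still largely keep its original shape.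

Now to the calculation, which locates a saddle point with a single imaginary frequency of 471i cm-1. The methylene end of the ring comes in with C4-C3 at 2.01 Å at the transition state. The forecast of 2.10 Å for C4-C3 turned out 0.09 Å too long, which counts as a hit. At the substituted end, the optimised structure has C6-C7 at 2.71 Å. The forecast of 2.52 Å for C6-C7 turned out 0.19 Å too short. For scale, the path ends with C4-C3 at 1.53 Å at the product end of the path and C6-C7 at 1.55 Å.

How far have the new bonds come? By bond order is meant the Wiberg bond order in the IAO basis, by charge the IAO charge, at B3LYP-D3(BJ)/def2-SVP. On that measure the saddle point carries a C4-C3 bond order of 0.49 at the transition state and a C6-C7 bond order of 0.17. Within partner A stand a C9-C5 bond order of 1.34, a C4-C9 bond order of 1.43 and a C5-C6 bond order of 1.58. The old double bond of partner B stands at a C3-C7 bond order of 1.42. C4-C3 has made 48% of its change in bond order, and C6-C7 has made 17% of its change in bond order. The two forming bonds have made 33% of their change in bond order on average. On the position of the saddle point along the path, the blind forecast that the transition state would be early holds: the saddle point is early.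

Next comes the way the ring closes. The path runs in one stage. Along the path C6-C7 lags behind C4-C3. The two bonds show a synchronicity of 0.53 at the transition state. Watching the atoms move through the saddle point, of the stretching of the two forming bonds in the imaginary mode, C4-C3 makes up 89%.

A synthetic chemist also wants to see the orbitals and where the electrons go. The occupied level that matters on one side is the HOMO of partner A at -6.3 eV at B3LYP-D3(BJ)/def2-SVP, and the empty one facing it is the LUMO of partner B at -2.4 eV at B3LYP-D3(BJ)/def2-SVP. Of the two possible pairings, the gap from the HOMO of partner A to the LUMO of partner B at B3LYP-D3(BJ)/def2-SVP, 4.0 eV, is smaller than the gap from the HOMO of partner B to the LUMO of partner A at B3LYP-D3(BJ)/def2-SVP, 6.6 eV. Charge moves between the molecules as well: partner A has given up 0.16 e of charge at the transition state, and partner B has taken up 0.16 e of charge at the transition state.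

That leaves the energy. Unless something else is named, barriers are counted from the separated molecules and given in electronic energy, in the gas phase, at ωB97M-V/def2-TZVP//B3LYP-D3(BJ)/def2-SVP. Over the whole step the calculation gives a -49.4 kcal/mol reaction energy at ωB97M-V/def2-TZVP//B3LYP-D3(BJ)/def2-SVP in the gas phase, in electronic energy, between the separate, relaxed molecules of the two sides. Split into its parts at the saddle point, the 17.2 kcal/mol of electronic energy to distort partner A, the 9.7 kcal/mol of electronic energy to distort partner B and the electronic interaction energy of -20.1 kcal/mol between them add up to the barrier of 6.8 kcal/mol in electronic energy above the separated molecules at B3LYP-D3(BJ)/def2-SVP in the gas phase. For the height of the climb itself, the figure to take is a barrier of 14.9 kcal/mol at ωB97M-V/def2-TZVP//B3LYP-D3(BJ)/def2-SVP in the gas phase, in electronic energy, above the separated molecules. The blind forecast of 17.5 kcal/mol for the barrier in electronic energy above the separated molecules at ωB97M-V/def2-TZVP//B3LYP-D3(BJ)/def2-SVP in the gas phase turned out 2.6 kcal/mol too high.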